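`Cl[C:1][CH2:4]c1ccc(Br)cc1`

The bonds to look for are H4-C1 and H4-C4, in `Cl[C:1][CH2:4]c1ccc(Br)cc1>>Cl/[CH:1]=[CH:4]/c1ccc(Br)cc1`. As drawn, from left to right, this step is a 1,2-shift of hydrogen in a singlet carbene. The reactant `Cl[C:1][CH2:4]c1ccc(Br)cc1` is an uncharged molecule in which a chain of two carbons links a chlorine atom to a benzene ring. C1 is the carbene carbon at the end of that chain: as drawn, it has two neighbours, the chlorine atom and C4, and it bears no hydrogen. C4 is a methylene carbon with four neighbours: C1, a carbon of the ring, H4 and a second hydrogen, which carries no label. The ring has six carbons, and a bromine atom stands on the ring carbon opposite the one joined to C4. Of the two hydrogens on C4, H4 is the one that changes partner. H4-C4 breaks, and H4-C1 forms to the neighbouring carbon. C4-C1 rises to a double bond. One bond thus forms, one breaks and one changes its order, and all three lie among the atoms C1, C4 and H4. Both sides of the equation hold the same atoms, with no second reagent. The chlorine atom remains on C1, the ring remains on C4, and the unnamed hydrogen remains on C4. The ring and its bromine atom have the same bonds on both sides. The product `Cl/[CH:1]=[CH:4]/c1ccc(Br)cc1` is an alkene, and what is new in it is H4-C1 and the double bond C4-C1. C1 now bears chlorine and the former H4, C4 bears the ring and one hydrogen, and the chlorine atom and the ring are drawn on opposite sides of the double bond.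
Counted from the reactant at its lowest located minimum; in this class one molecule passes through the saddle point; all at B3LYP-D3(BJ)/def2-SVP, geometries and harmonic frequencies too, as an ideal gas at 298.15 K and 1 atm. A Gibbs free energy of activation adds to the electronic barrier the changes in zero-point energy, thermal enthalpy and, times minus the temperature, entropy. A correction of -0.8 kcal/mol leads from 8.5 kcal/mol in electronic energy to 7.7 kcal/mol in free energy. Over 117 counted reactions of the class: a median of -1.6 kcal/mol, -2.6 kcal/mol to -0.8 kcal/mol for four in five; here it lies at the upper end of that range. A margin of 1.0 kcal/mol around the electronic barrier less 1.6 kcal/mol took in at least four in five of these reactions: keep it for a further reaction. Here: 6.9 kcal/mol with the median correction, 7.7 kcal/mol by the calculation: 0.8 kcal/mol apart, inside the margin.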